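Which bonds have to go in `COC(=O)c1ccc(-[n:3]2[n:8][cH:4][n:2][n:7]2)cc1>>COC(=O)c1ccc([N-:3][N+:8]#[CH:4])cc1.[N:2]#[N:7]`? C4-N2 and N3-N7 break, and I find no bond that forms. I read the ring now. It has five atoms: N3, N8, C4, N2 and N7. N3 carries the benzene ring with the ester group, and N3 is joined to N8 and N7. C4 sits between N8 and N2. I cut C4-N2 and N3-N7, and then the pair N2 and N7 leaves as dinitrogen, with N7-N2 drawn as a triple bond. What stays on the benzene ring is a chain of three atoms: N3, N8, C4. N3 now has a formal negative charge and N8 a formal positive charge. C4-N8 is drawn as a triple bond, and C4 keeps its hydrogen.

The step drawn here, read from left to right, is a loss of dinitrogen from a 2-substituted tetrazole to a nitrile imine.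

Now the cost of cutting C4-N2 and N3-N7. The saddle point and the minima on both sides were optimised at B3LYP-D3(BJ)/def2-SVP. Every other level here is a single point on those geometries. I set one convention before any energy: unless the sentence names something else, read every energy as electronic energy at B3LYP-D3(BJ)/def2-SVP in the gas phase and every barrier as measured from the reactant at its lowest located minimum.

Two questions are open. What does the change to M06-2X/6-31G(d) do to the barrier? What does the change to ωB97X-D/6-311+G(d,p) do to it? I take them in that order.

In electronic energy in the gas phase, the change from B3LYP-D3(BJ)/def2-SVP to M06-2X/6-31G(d)//B3LYP-D3(BJ)/def2-SVP raises the barrier, counted from the reactant at its lowest located minimum, by 9.5 kcal/mol. I write that down and go to the second change. In electronic energy in the gas phase, the change from B3LYP-D3(BJ)/def2-SVP to ωB97X-D/6-311+G(d,p)//B3LYP-D3(BJ)/def2-SVP raises the barrier, counted from the reactant at its lowest located minimum, by 7.4 kcal/mol.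

Now I want the barriers themselves, starting from the level of the geometry. The calculation assigns this step a barrier that comes to 39.4 kcal/mol above the reactant at its lowest located minimum, in electronic energy at B3LYP-D3(BJ)/def2-SVP in the gas phase. I keep the same order of levels. Next on my list stands a barrier that comes to 48.9 kcal/mol above the reactant at its lowest located minimum, in electronic energy at M06-2X/6-31G(d)//B3LYP-D3(BJ)/def2-SVP in the gas phase. Then I note a barrier that comes to 46.8 kcal/mol above the reactant at its lowest located minimum, in electronic energy at ωB97X-D/6-311+G(d,p)//B3LYP-D3(BJ)/def2-SVP in the gas phase.

One question remains. What separates the two sides of the drawing, the tetrazole on the left and the two molecules on the right? I go through the levels once again. The step carries a 20.3 kcal/mol reaction energy between the separate, relaxed molecules of the two sides, in electronic energy at B3LYP-D3(BJ)/def2-SVP in the gas phase. My next entry is a 25.2 kcal/mol reaction energy between the separate, relaxed molecules of the two sides, in electronic energy at M06-2X/6-31G(d)//B3LYP-D3(BJ)/def2-SVP in the gas phase. I close with a 22.4 kcal/mol reaction energy between the separate, relaxed molecules of the two sides, in electronic energy at ωB97X-D/6-311+G(d,p)//B3LYP-D3(BJ)/def2-SVP in the gas phase.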